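The reactant `C[C:1](N)([NH:7]C(=O)O)[CH3:9]` has one saturated carbon, C1, that bears four groups: two methyl groups, an amino group and the nitrogen N7. One of the two methyl groups is C9. N7 carries the hydrogen H7 and is bonded to the carboxyl carbon of a carbamic acid group; in the labelling of the second channel, `C[C:1](N)([NH:7][C:2](=O)O)[CH3:9]`, that carbon is C2. The methyl carbon C9 thus has two atoms within reach across N7, namely H7 and C2, and each of them defines one channel.

In channel 1, `C[C:1](N)([NH:7]C(=O)O)[CH3:9]>>C/[C:1](N)=[N:7]/C(=O)O.[CH4:9]`, C1-C9 breaks, N7-H7 breaks and C9-H7 forms. The products are methane, `C`, and `C/[C:1](N)=[N:7]/C(=O)O`, in which C1-N7 rises to a double bond and the carbamic acid group remains on N7. In channel 2, `C[C:1](N)([NH:7][C:2](=O)O)[CH3:9]>>[H]/[N:7]=[C:1](\C)N.O=[C:2](O)[CH3:9]`, C1-C9 breaks, N7-C2 breaks and C9-C2 forms. The products are acetic acid, `[CH3:9][C:2](=O)O`, and `[H]/[N:7]=[C:1](\C)N`, where C1-N7 rises to a double bond and N7 keeps its hydrogen. In each channel the reacting atoms form a ring of four atoms at the transition state: C1, C9, H7 and N7 in channel 1; C1, C9, C2 and N7 in channel 2. The two forks share the loss of the methyl group from C1 and differ in the atom that receives it.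

From the structures alone, the forecaster reasoned that a hydrogen has no directional preference and could bridge nitrogen and carbon comfortably inside a small ring. A methyl carbon handed from one carbon to another would, it reasoned, have to bind both partners from the same side with poor overlap. The forecaster thought that the electrophilic carboxyl carbon and the nitrogen lone pair would help the second channel somewhat, but that this help should not outweigh the awkward carbon transfer. The amino group on C1 was thought to support both channels equally. The forecaster expected that the methane elimination would have the lower barrier, and that the other channel would stand clearly above it.

For all energies below, the level is B3LYP-D3/TZVP in the gas phase and the energies are given in electronic energy, unless something else is named; a barrier is counted from the reactant as the data set optimised it on its own. The energies are the RGD1 data set's own, at B3LYP-D3/TZVP; the set assigned each saddle point to its reaction with a trained classifier and reports no path followed from any of them at a DFT level; bond orders and charges are ours, at B3LYP-D3(BJ)/def2-SVP on the data set's geometries. On the two barriers: the blind forecast that channel 1 would have the lower barrier does not hold: the barrier in electronic energy at B3LYP-D3/TZVP in the gas phase (above the reactant as the data set optimised it on its own) on channel 2, 83.3 kcal/mol, is lower than that on channel 1, 85.2 kcal/mol. As for their separation, the blind forecast of 10.0 kcal/mol for the gap by which channel 1 would lie below the other, both barriers taken in electronic energy at B3LYP-D3/TZVP in the gas phase (above the reactant as the data set optimised it on its own), came out 11.9 kcal/mol too large. Set against each other, the barrier in electronic energy at B3LYP-D3/TZVP in the gas phase (above the reactant as the data set optimised it on its own) of channel 2 lies 1.9 kcal/mol below that of channel 1, and channel 2 and channel 1 lie too close to name a winner. On the product sides, the reaction energy in electronic energy at B3LYP-D3/TZVP in the gas phase (between the molecules of the two sides, each as the data set optimised it on its own) on channel 2, 21.1 kcal/mol, is higher than that on channel 1, 6.0 kcal/mol.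

What remains is the makeup of the two saddle points. For this, the bond orders are of Wiberg's kind, in the IAO basis and the charges are IAO charges, at B3LYP-D3(BJ)/def2-SVP on the data set's geometries. On their position, the transition state is central in both channels. Averaged over the bonds, the mean share of their change in bond order that the three forming and breaking bonds have made at the transition state of channel 1, 45%, and that at the transition state of channel 2, 48%, are about the same. The bond common to both channels is C1-C9. In the methane elimination, C1-C9 is further along than C9-H7 at the transition state of channel 1, and C1-C9 is further along than N7-H7 at the transition state of channel 1. In the methyl transfer, at the transition state of channel 2, C1-C9 is further along than C9-C2, and C1-C9 is further along than N7-C2 at the transition state of channel 2. How evenly the bonds share the change is given by one number per channel: the synchronicity at the transition state of channel 2, 0.68, is larger than that at the transition state of channel 1, 0.61. The charges describe the departing methyl carbon and the carbon it leaves. The calculation assigns a charge of -0.78 e on C9 at the transition state of channel 1 and a charge of 0.36 e on C1. The ring there is completed by a charge of -0.35 e on N7 and a charge of 0.28 e on H7. The other saddle point shows a charge of -0.68 e on C9 at the transition state of channel 2 and a charge of 0.37 e on C1. Its ring is completed by a charge of -0.38 e on N7 and a charge of 0.56 e on C2.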